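What did the forecaster have in hand? Only the drawn structures, the list of bonds that change, the level and the medium. No length, no energy, no bond order. I start from the same place.

The reactant is `CCC/[CH:6]=[CH:5]\[O:3][CH2:7][CH:8]=[CH2:1]`. The product is `CCC[C@@H:6]([CH2:1][CH:8]=[CH2:7])[CH:5]=[O:3]`. I read the change off the labels. C6-C1 forms. O3-C7 breaks. C5-O3 rises to a double bond, and so does C7-C8. C6-C5 drops to a single bond, and so does C8-C1. C6 carries the propyl group. The reacting atoms form a ring of six atoms at the saddle point, and its shape is a boat.

Now the forecaster's reasoning, kept short. The forecaster reasoned that six atoms passing electrons around a cycle should keep the barrier moderate. It thought the boat would cost something over a chair. The forecaster argued that the propyl group on C6, cis to the oxygen, should make a chair uncomfortable as well, so that the penalty of the boat would be reduced and would still remain. From this it guessed its barrier. For the geometry the forecaster pictured a stretched carbon-oxygen bond, and it expected the new carbon-carbon bond to be still long. The forecaster thought the oxygen lone pair and the developing carbonyl would push the breaking bond somewhat further along than the forming one. With the two bonds weighed as one, it expected a central transition state.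

I commit to that and turn to the calculation. Geometry comes before energy. I take the breaking bond at its starting value, and the optimised structures have O3-C7 measuring 1.42 Å at the reactant end of the path. At the saddle point I find O3-C7 measuring 2.02 Å at the transition state. For this bond, the forecast of 1.97 Å for O3-C7 is 0.05 Å shorter than the calculated value and counts as a hit.

Next the forming bond. The saddle point shows C6-C1 measuring 2.49 Å. Its end value is C6-C1 measuring 1.54 Å at the product end of the path. The blind forecast of 2.25 Å for C6-C1 at the transition state is 0.24 Å shorter than the calculated value.

The saddle point has a single imaginary frequency of 385i cm-1. In that motion O3-C7 makes up 59% of the stretching of the two forming and breaking bonds in the imaginary mode, and C6-C1 makes up 41% of the stretching of the two forming and breaking bonds in the imaginary mode.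

Lengths alone do not tell me how far each bond has come. I need bond orders. A word on terms: by bond order is meant the Wiberg bond order in the IAO basis, by charge the IAO charge, at B3LYP-D3(BJ)/def2-SVP. The two bonds carry a bond order of 0.36 for O3-C7 at the transition state and a bond order of 0.27 for C6-C1. As progress, O3-C7 stands at 62% of its change in bond order. On the other side, C6-C1 stands at 27% of its change in bond order. The four bonds around the ring come next: I read a bond order of 1.42 for C5-O3 and a bond order of 1.42 for C7-C8. The other pair has a bond order of 1.48 for C6-C5 and a bond order of 1.55 for C8-C1. Over the path as a whole, the path runs in one stage. Averaged, the two forming and breaking bonds have made 44% of their change in bond order on average at the transition state. On where the saddle point lies, the blind forecast that the transition state would be central holds: the saddle point is central.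

Now the energy. The convention once: barriers are counted from the reactant at its lowest located minimum; unless something else is named they are given in electronic energy, in the gas phase, at ωB97M-V/def2-TZVP//B3LYP-D3(BJ)/def2-SVP. I look at the reaction energy, and the computed result is a reaction energy in electronic energy between the separate, relaxed molecules of the two sides at ωB97M-V/def2-TZVP//B3LYP-D3(BJ)/def2-SVP in the gas phase that comes to -16.8 kcal/mol. I also check a medium: going from the gas phase to a conductor-like polarizable continuum model of acetonitrile at B3LYP-D3(BJ)/def2-SVP, in electronic energy, lowers the barrier, counted from the reactant at its lowest located minimum, by 1.2 kcal/mol. How high is the climb across the functionals? At the level of the geometry there is a barrier in electronic energy above the reactant at its lowest located minimum at B3LYP-D3(BJ)/def2-SVP in the gas phase that comes to 30.5 kcal/mol. A second functional gives a barrier in electronic energy above the reactant at its lowest located minimum at PBE0-D3(BJ)/def2-TZVP//B3LYP-D3(BJ)/def2-SVP in the gas phase that comes to 32.2 kcal/mol. A third gives a barrier in electronic energy above the reactant at its lowest located minimum at M06-2X/6-311+G(d,p)//B3LYP-D3(BJ)/def2-SVP in the gas phase that comes to 36.5 kcal/mol. The reference calculation ends on a barrier in electronic energy above the reactant at its lowest located minimum at ωB97M-V/def2-TZVP//B3LYP-D3(BJ)/def2-SVP in the gas phase that comes to 36.5 kcal/mol. Against that number, the blind forecast of 32.0 kcal/mol for the barrier in electronic energy above the reactant at its lowest located minimum at ωB97M-V/def2-TZVP//B3LYP-D3(BJ)/def2-SVP in the gas phase lies 4.5 kcal/mol under the calculated value.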